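Start with the bonds that have to be made and broken in `CC(=O)O[C@@H:9]1[C:2](=O)[CH:1]=[C:8]1c1ccccc1>>CC(=O)O/[CH:9]=[C:8](\c1ccccc1)[CH:1]=[C:2]=O`. What do you find when you read the labels across the arrow? C2-C9 breaks, and that is the one connection lost; no pair of atoms that stood apart in the reactant ends up joined. Everything else is a change of order along the same carbon skeleton. C2-C1 rises to a double bond, C8-C9 rises to a double bond, and C1-C8 drops to a single bond.

Now look at the reactant, `CC(=O)O[C@@H:9]1[C:2](=O)[CH:1]=[C:8]1c1ccccc1`. It is a cyclobutenone: a four-membered ring of carbons, with the ketone at C2 and the ring double bond between C1 and C8. What hangs on the ring? C8 carries the phenyl group, C1 a hydrogen, and C9 a hydrogen and the acetoxy group. C9 stands between C2 and C8, and it is the one stereocentre of the molecule.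

How do you push the arrows? The electron pair of C2-C9 moves over to C8-C9, and the pi pair of C1-C8 moves over to C2-C1.

What do you get? The product is `CC(=O)O/[CH:9]=[C:8](/[CH:1]=[C:2]=O)c1ccccc1`. The ring is gone, and C9, C8, C1 and C2 form an open chain. C2 now has two double bonds, one to C1 and one to its oxygen. That end of the chain is a ketene. C8 keeps the phenyl group, and C9 keeps the acetoxy group and its hydrogen. The stereocentre at C9 is lost, and as drawn the acetoxy and phenyl groups stand on the same side of C8-C9. Nothing leaves the molecule: reactant and product are isomers, one molecule in and one molecule out.

So how high is the barrier to this ring opening?

No structure was relaxed in a solvent: each number there rests on single points at the gas-phase geometries and is set against the gas phase; energies are electronic, at B3LYP-D3(BJ)/def2-SVP, the barrier counted from the minimum at the reactant end of the path; 0.5 kcal/mol or less counts as about the same. The calculation gives the ring opening a barrier of 23.6 kcal/mol in the gas phase. For acetonitrile, the conductor-like model raises the barrier by 0.9 kcal/mol; SMD raises it by 1.4 kcal/mol. For toluene, the conductor-like model raises the barrier by 0.5 kcal/mol; SMD raises it by 1.1 kcal/mol: the first counts as about the same as in the gas phase. In the conductor-like model the barrier comes out about the same in acetonitrile and in toluene: 0.4 kcal/mol apart. Charges are IAO charges. The labelled atoms are C1, C2, C8 and C9, the carbons of the ring in the reactant as drawn; C2-C9 breaks, C2-C1 and C8-C9 each rise to a double bond, and C1-C8 drops to a single bond. At the transition state the labelled atoms bear 0.13 e more charge, signs aside, than at the reactant end of the path. Of every 100 steps computed alike whose labelled atoms bear over 0.10 e more charge, signs aside, at the transition state, acetonitrile in the conductor-like model lowers the barrier in 64, leaves it about the same in 21 and raises it in 15: this step is one of the 15 with the higher barrier; in SMD acetonitrile raises this step's barrier.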